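The forecaster could see the structures, the bonds that change, the level and the medium, and every number of the calculation stayed hidden from it. The drawing is this: `C[N+:6](=[CH2:2])[CH2-:4].COCC[C:8]#[CH:7]>>COCC[C:8]1=[CH:7][CH2:2][N:6](C)[CH2:4]1`. The step drawn here, read from left to right, is a 1,3-dipolar cycloaddition of an azomethine ylide to an alkyne. Partner A is `[CH2:2]=[N+:6]([CH2-:4])C`, which bears C2, C4 and N6, and partner B is `[CH:7]#[C:8]CCOC`, which bears C7 and C8. Partner A carries a methyl group on N6 and has two methylene ends, C2 and C4. Partner B has the triple bond C7-C8, with a hydrogen on C7 and, on C8, a chain that ends in a methoxy group. Two bonds form, C2-C7 and C4-C8. The product has a five-membered ring of C2, C7, C8, C4 and N6, and C7-C8 ends as a double bond, while C2-N6 drops from a double to a single bond.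

The forecaster reasoned that a methyl group on nitrogen and nothing pulling on either carbon made partner A a very high-lying, electron-rich dipole. The forecaster judged partner B to be an unactivated alkyne with its ether oxygen too far off to conjugate with the triple bond. It thought that the gap between the filled orbital of partner A and the empty orbital of partner B would be not especially small, and that neither end of the alkyne would be strongly electrophilic. It reasoned that loss of entropy would inflate the barrier in free energy beyond its electronic part. The forecaster argued that C2 and C4 were equivalent, so any difference in the forming bonds should come from partner B. It expected the terminal carbon C7 to be slightly more electrophilic, and it expected C2-C7 to be the shorter of the two forming bonds at the transition state. The forecaster concluded that a strongly exergonic step should have an early transition state.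

Now to the calculation: the level is ωB97M-V/def2-TZVP//B3LYP-D3(BJ)/def2-SVP in the gas phase, the energies are given in free energy (harmonic, 1 atm) and a barrier is counted from the complex of the two partners, unless something else is named. Over the whole step the calculation has a reaction energy that comes to -74.2 kcal/mol between the minima at the two ends of the path, in free energy (harmonic, 1 atm) at ωB97M-V/def2-TZVP//B3LYP-D3(BJ)/def2-SVP in the gas phase. Next I want the height of the climb to the transition state. On the geometries optimised at B3LYP-D3(BJ)/def2-SVP, the saddle point's and those of the minima on both sides, the barrier in free energy (harmonic, 1 atm) above the complex of the two partners in the gas phase comes to 5.9 kcal/mol at B3LYP-D3(BJ)/def2-SVP, 6.8 kcal/mol at B3LYP/6-31G(d), 7.1 kcal/mol at B3LYP-D3(BJ)/def2-TZVP, 7.1 kcal/mol at M06-2X/6-311+G(d,p) and 7.1 kcal/mol at ωB97M-V/def2-TZVP. The blind forecast of 13.0 kcal/mol for the barrier in free energy (harmonic, 1 atm) above the complex of the two partners at ωB97M-V/def2-TZVP//B3LYP-D3(BJ)/def2-SVP in the gas phase came out 5.9 kcal/mol too high.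

Then comes the geometry at the top of that climb. The optimised structure has a C2-C7 distance of 2.54 Å at the transition state. The forecast of 2.22 Å for C2-C7 came out 0.32 Å too short. The second forming bond stands at a C4-C8 distance of 2.52 Å. The forecast of 2.48 Å for C4-C8 came out 0.04 Å too short, which counts as a hit. For scale, the path ends with a C2-C7 distance of 1.50 Å at the product end of the path and a C4-C8 distance of 1.51 Å.

What does each partner pay to take on its transition-state shape? The electronic distortion energy of partner A at B3LYP-D3(BJ)/def2-SVP in the gas phase, 3.9 kcal/mol, is smaller than that of partner B, 5.4 kcal/mol. Against that stands an electronic interaction energy of -11.3 kcal/mol between the two distorted partners at the transition state at B3LYP-D3(BJ)/def2-SVP in the gas phase. Turning to the separate partners, partner A brings the HOMO of partner A at -4.2 eV at B3LYP-D3(BJ)/def2-SVP and partner B brings the LUMO of partner B at 1.1 eV at B3LYP-D3(BJ)/def2-SVP. The gap from the HOMO of partner B to the LUMO of partner A at B3LYP-D3(BJ)/def2-SVP, 7.2 eV, is larger than the gap from the HOMO of partner A to the LUMO of partner B at B3LYP-D3(BJ)/def2-SVP, 5.3 eV.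

For the electrons and the bonds, the bond orders are of Wiberg's kind, in the IAO basis and the charges are IAO charges, at B3LYP-D3(BJ)/def2-SVP. Partner A has given up 0.12 e of charge at the transition state, and partner B has taken up 0.12 e of charge at the transition state. Along the path the bonds change in one stage, and along the path C2-C7 and C4-C8 change together. The transition state holds a C2-C7 bond order of 0.20 at the transition state and a C4-C8 bond order of 0.19, beside a C7-C8 bond order of 2.66. On average the two forming bonds stand at 17% of their change in bond order. The blind forecast that the transition state would be early holds: the transition state is early.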